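Bonds to make and break, read from `CC(C)(C)[S@:4](=O)[O:9][CH2:2][CH:8]=[C:1](C)C>>CC(C)(C)[S@@:4](=O)([C:1](C)(C)[CH:8]=[CH2:2])=[O:9]`: C1-S4 forms and C2-O9 breaks. The step drawn here, read from left to right, is a [2,3] rearrangement of an allyl sulfinate to an allyl sulfone.

Left side first. S4 carries a tert-butyl group and a doubly bonded oxygen, and O9 links it to the methylene carbon C2. C2 is joined to C8, and C8 is double-bonded to C1, which bears two methyl groups. Now the right side. S4 is bonded directly to C1, which keeps both methyl groups, and the double bond now lies between C8 and the chain end C2. The drawings also demand this: C1-C8 drops to a single bond, C8-C2 rises to a double bond, and O9-S4 rises to a double bond. At the saddle point the reacting atoms S4, O9, C2, C8 and C1 form a ring of five atoms.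

The saddle point and the minima on both sides were optimised at B3LYP-D3(BJ)/def2-SVP in gas phase; every other level here is a single point on those geometries. Still open: how high does this saddle point stand above the reactant at each level, and how far apart do the levels put it? And which sign does the reaction energy carry at each level?

For these notes, read every energy as electronic energy at B3LYP-D3(BJ)/def2-SVP in the gas phase unless the sentence names something else, and every barrier as measured from the reactant at its lowest located minimum.

Shifts come before barriers. Start with the basis set: going from B3LYP-D3(BJ)/def2-SVP to B3LYP-D3(BJ)/def2-TZVP//B3LYP-D3(BJ)/def2-SVP, in electronic energy in the gas phase, lowers the barrier, counted from the reactant at its lowest located minimum, by 5.8 kcal/mol. Next, a second functional on the same basis set: going from B3LYP-D3(BJ)/def2-SVP to PBE0-D3(BJ)/def2-SVP//B3LYP-D3(BJ)/def2-SVP, in electronic energy in the gas phase, raises the barrier, counted from the reactant at its lowest located minimum, by 2.5 kcal/mol. Then a level that differs in both functional and basis set: going from B3LYP-D3(BJ)/def2-SVP to ωB97X-D/6-311+G(d,p)//B3LYP-D3(BJ)/def2-SVP, in electronic energy in the gas phase, raises the barrier, counted from the reactant at its lowest located minimum, by 4.4 kcal/mol.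

On to the barriers themselves, in the same order: level after level on the same structures (the saddle point and the minima on both sides, from B3LYP-D3(BJ)/def2-SVP), the barrier in electronic energy above the reactant at its lowest located minimum in the gas phase reads 31.2 kcal/mol at B3LYP-D3(BJ)/def2-SVP, 25.4 kcal/mol at B3LYP-D3(BJ)/def2-TZVP, 33.7 kcal/mol at PBE0-D3(BJ)/def2-SVP and 35.6 kcal/mol at ωB97X-D/6-311+G(d,p).

Now the reaction energies, in that order again. The geometry's own level has a 6.9 kcal/mol reaction energy in electronic energy between the reactant and the product, each at its lowest located minimum at B3LYP-D3(BJ)/def2-SVP in the gas phase. The second basis set brings a -5.0 kcal/mol reaction energy in electronic energy between the reactant and the product, each at its lowest located minimum at B3LYP-D3(BJ)/def2-TZVP//B3LYP-D3(BJ)/def2-SVP in the gas phase. The second functional brings a 4.0 kcal/mol reaction energy in electronic energy between the reactant and the product, each at its lowest located minimum at PBE0-D3(BJ)/def2-SVP//B3LYP-D3(BJ)/def2-SVP in the gas phase. The remaining level closes the set with a 1.9 kcal/mol reaction energy in electronic energy between the reactant and the product, each at its lowest located minimum at ωB97X-D/6-311+G(d,p)//B3LYP-D3(BJ)/def2-SVP in the gas phase. Outside that comparison, ωB97M-V/def2-TZVP, which benchmarks usually find more accurate, gives this step a reaction energy of -5.8 kcal/mol on the same geometries. In electronic energy the step is therefore downhill, not uphill. ωB97M-V/def2-TZVP also gives this step a barrier of 33.8 kcal/mol, though there it is not clearly the better level.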